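The forecaster thought at once of a ring closure in which the two molecules join at both ends in the same step. I start there too, with the drawings in front of me. The reaction is `CC[C:2]#[N+:7][O-:5].C/[CH:1]=[CH:3]/C=O>>CC[C:2]1=[N:7][O:5][C@@H:1](C)[C@@H:3]1C=O`. One molecule carries C2, N7 and O5 in a row, with an ethyl group on C2. The other carries the C3-C1 double bond, with a formyl group on C3 and a methyl group on C1. To fix the names: partner A is `CC[C:2]#[N+:7][O-:5]`, which bears C2, O5 and N7, and partner B is `C/[CH:1]=[CH:3]/C=O`, which bears C1 and C3. C2-C3 forms. O5-C1 forms. The product holds a ring of five atoms.

Now the forecast, step by step. The forecaster mistook C2 for the nucleophilic end of its molecule, which in a nitrile oxide is the oxygen, and reasoned that C2 would attack C3. It reasoned, also mistakenly, that conjugation with the formyl group makes C3 the receptive carbon, when in fact that conjugation makes C1 the receptive one. From this the forecaster inferred that C2-C3 should be the shorter and more advanced contact at the saddle point, and that O5-C1 should be the longer one. On the height of the climb, the forecaster argued that the linear three-atom unit would have to bend and that both molecules would give up some conjugation. It thought the formyl group would help, while the methyl group on C1 and the ethyl group on C2 were expected to take some of that help back. The forecaster judged that both new contacts would still be stretched compared with their final lengths. It also expected heat to be released, so it expected a saddle point close to the starting side.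

I commit to that and move on to the optimised structure. The reacting atoms close a ring of five atoms at the saddle point, with the formyl group in the s-trans arrangement relative to the C3-C1 double bond. I take the carbon-carbon contact: the geometry has C2-C3 at 2.22 Å at the transition state. On this distance, the forecast of 2.20 Å for C2-C3 was 0.02 Å too short, which counts as a hit. Then the oxygen end, where I find O5-C1 at 2.16 Å. The forecast of 2.50 Å for O5-C1 was 0.34 Å too long. The guess that C2-C3 would be the shorter contact did not hold. For scale, the finished ring has C2-C3 at 1.52 Å at the product end of the path and O5-C1 at 1.45 Å.

How far along are the bonds? One definition is needed: by bond order is meant the Wiberg bond order in the IAO basis, at B3LYP-D3(BJ)/def2-SVP. With that settled, the bond order of C2-C3 at the transition state, 0.28, and that of O5-C1, 0.29, are about the same. In terms of progress, the two forming bonds have made 30% of their change in bond order on average at the transition state. The position of the saddle point on the path: the blind forecast that the transition state would be early holds: the saddle point is early.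

Now I need energies, and a convention comes with them: energies are given in enthalpy at M06-2X/def2-TZVP//B3LYP-D3(BJ)/def2-SVP in the gas phase, unless something else is named, and a barrier is counted from the separated molecules. What does bending cost? I split the climb into its parts, and the 20.4 kcal/mol of electronic energy to distort partner A, the 5.4 kcal/mol of electronic energy to distort partner B and the electronic interaction energy of -20.6 kcal/mol between them add up to the barrier of 5.2 kcal/mol in electronic energy above the separated molecules at B3LYP-D3(BJ)/def2-SVP in the gas phase. The overall change comes out as a -38.0 kcal/mol reaction energy in enthalpy between the separate, relaxed molecules of the two sides at M06-2X/def2-TZVP//B3LYP-D3(BJ)/def2-SVP in the gas phase. What remains is the height itself, and the calculation gives a barrier of 12.5 kcal/mol in enthalpy above the separated molecules at M06-2X/def2-TZVP//B3LYP-D3(BJ)/def2-SVP in the gas phase. Set against this value, the blind forecast of 13.0 kcal/mol for the barrier in enthalpy above the separated molecules at M06-2X/def2-TZVP//B3LYP-D3(BJ)/def2-SVP in the gas phase was 0.5 kcal/mol too high, which counts as a hit.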